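`C[S:9][O:1][C@H:6](C(F)(F)C(F)(F)F)[C:3]#[CH:2]`

Let us start at the board with what sits where. The sulfur S9 carries a methyl group and is bonded to O1. O1 is bonded in turn to C6, and C6 carries a hydrogen, a pentafluoroethyl group and the alkyne carbon C3. C3 is triple-bonded to C2, the terminal carbon, which has one hydrogen on it. So the chain runs S9, O1, C6, C3, C2, with the sulfur at one end and the terminal carbon at the other.

Here is the step we want to think through: `C[S:9][O:1][C@H:6](C(F)(F)C(F)(F)F)[C:3]#[CH:2]>>C[S@@:9]([CH:2]=[C:3]=[CH:6]C(F)(F)C(F)(F)F)=[O:1]`

Reading the two sides against each other, we see that C2-S9 forms and C6-O1 breaks. C3-C6 rises to a double bond, and O1-S9 rises to a double bond as well. C2-C3 is triple on the left and double on the right. The drawing also fixes a configuration at C6 on the left and at S9 on the right.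

As drawn, from left to right, this step is a [2,3]-sigmatropic rearrangement of a propargylic sulfenate to an allenyl sulfoxide.

At the saddle point, the reacting atoms S9, O1, C6, C3 and C2 form a ring of five atoms. We take that saddle point and the minima on both sides as optimised at B3LYP-D3(BJ)/def2-SVP, and every other level we look at is a single point on those geometries. How high is the saddle point above the reactant? What does each of the other levels give for these same structures? And where does the product end up relative to the reactant?

Here the level is B3LYP-D3(BJ)/def2-SVP in the gas phase, energies are told in electronic energy and a barrier is measured from the reactant at its lowest located minimum, save where something else is named. We begin the count with a barrier of 19.3 kcal/mol at B3LYP-D3(BJ)/def2-SVP in the gas phase, in electronic energy, above the reactant at its lowest located minimum. The first of the single points gives a barrier of 20.7 kcal/mol at B3LYP/def2-SVP//B3LYP-D3(BJ)/def2-SVP in the gas phase, in electronic energy, above the reactant at its lowest located minimum. The second gives a barrier of 21.8 kcal/mol at M06-2X/def2-TZVP//B3LYP-D3(BJ)/def2-SVP in the gas phase, in electronic energy, above the reactant at its lowest located minimum. The third gives a barrier of 22.7 kcal/mol at ωB97X-D/6-311+G(d,p)//B3LYP-D3(BJ)/def2-SVP in the gas phase, in electronic energy, above the reactant at its lowest located minimum.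

Now the right-hand side of the drawing, in the same order. For the product we start from a reaction energy of 3.5 kcal/mol at B3LYP-D3(BJ)/def2-SVP in the gas phase, in electronic energy, between the reactant and the product, each at its lowest located minimum. The first single point has a reaction energy of 3.6 kcal/mol at B3LYP/def2-SVP//B3LYP-D3(BJ)/def2-SVP in the gas phase, in electronic energy, between the reactant and the product, each at its lowest located minimum. The second has a reaction energy of -3.9 kcal/mol at M06-2X/def2-TZVP//B3LYP-D3(BJ)/def2-SVP in the gas phase, in electronic energy, between the reactant and the product, each at its lowest located minimum. The third has a reaction energy of 0.7 kcal/mol at ωB97X-D/6-311+G(d,p)//B3LYP-D3(BJ)/def2-SVP in the gas phase, in electronic energy, between the reactant and the product, each at its lowest located minimum.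

Back at the saddle point, let us take the differences against the geometry's own level, with the dispersion term at the start. At B3LYP-D3(BJ)/def2-SVP, in electronic energy, the D3(BJ) dispersion term lowers the barrier, counted from the reactant at its lowest located minimum, by 1.4 kcal/mol. For the second of the single points, from B3LYP-D3(BJ)/def2-SVP to M06-2X/def2-TZVP//B3LYP-D3(BJ)/def2-SVP the barrier, counted from the reactant at its lowest located minimum, rises by 2.5 kcal/mol; both barriers are in electronic energy in the gas phase. And for the third, from B3LYP-D3(BJ)/def2-SVP to ωB97X-D/6-311+G(d,p)//B3LYP-D3(BJ)/def2-SVP the barrier, counted from the reactant at its lowest located minimum, rises by 3.4 kcal/mol; both barriers are in electronic energy in the gas phase.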